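Here is the structure: `NC[C@H]1O[C@H](O[C@H]2[C@H]([O:11][C@H:4]3[C@H:3]([OH:1])[C@@H:2]([OH:7])[C@H:9]([NH2:8])[C@@H:6]([CH2:5]N)[O:10]3)[C@@H](O)[C@H](N)C[C@@H]2N)[C@H](N)[C@@H](O)[C@@H]1O`. You asked how its last ring moves and what that motion costs. Walk in from the left end. An aminomethyl arm sits on a ring with one oxygen, and that ring also carries an amine and two hydroxyls. An oxygen bridge leads to a central all-carbon ring bearing two amines and a hydroxyl. From there, O11 bridges to C4 of the labelled ring, which runs C6-C9-C2-C3-C4-O10. Around it sit hydroxyl O1 on C3, hydroxyl O7 on C2, amine N8 on C9 and the aminomethyl arm through C5 on C6.

The motion is a tetrahydropyran ring passing out of its chair. The moving part is that whole labelled ring. The source of both energies and geometries is a neural network potential, OrbMol v2. The chair is the one in which C5 on C6 is equatorial, N8 on C9 is equatorial, O7 on C2 is equatorial, O1 on C3 is equatorial and O11 on C4 is equatorial. The two minima are a chair and a boat-like form.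

The forecaster, seeing only the drawing and the motion, reasoned that the chair had no crowding to relieve and that leaving it paid in torsion as the bonds around C9-C2-C3 eclipsed. The barrier was therefore placed alongside that of a simple pyranose. O10 was thought to help a little, with its shorter bonds and missing hydrogen, and the ring was pictured flexing first on that side. If O11 on C4 turned pseudo-axial in the end form, its overlap with the ring oxygen's lone pairs was taken to repay part of the cost. Hydrogen bonds seemed to pull both ways, as the chain present at the start had to stretch on the climb, while the end form recovered several or made a new one across the ring. The end form was accordingly placed a little under the usual cost for a bare ring, with the barrier well above it.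

The potential was trained to match ωB97M-V in def2-TZVPD. Now for the calculation. The measure is gas-phase electronic energy, from the first minimum. The chair faces a climb of 5.5 kcal/mol to the saddle point. One starting conformer lies behind the barrier. The guess for the barrier, 10.5 kcal/mol, came out 5.0 kcal/mol too high. Counted from the start, the final form is 3.8 kcal/mol higher. For the end minus the start the forecast stood at 5.5 kcal/mol, 1.7 kcal/mol too high. The ring's puckering amplitude moves from 0.56 Å through 0.54 Å in the transition state to 0.68 Å. The boat-like form keeps a barrier of 1.7 kcal/mol for the way back. The other chair lies beyond this step and was not computed.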